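Bonds to make, as drawn in `C[c:3]1oc(=O)[cH:4][cH:5][cH:7]1.CO[C:9]#[C:2]C>>CO[C:9]1=[C:2](C)[C@:3]2(C)OC(=O)[C@H:4]1[CH:5]=[CH:7]2`: C4-C9 and C3-C2; no bond breaks outright. The step drawn here, read from left to right, is a Diels-Alder reaction of a 2-pyrone with an alkyne. The left side has two molecules. `C[c:3]1[cH:7][cH:5][cH:4]c(=O)o1` is the pyrone: a six-membered ring of five carbons and one oxygen, with a ring carbonyl on one side of that oxygen and a methyl-bearing ring carbon on the other. `C[C:2]#[C:9]OC` is the alkyne, with a methoxy group on one triple-bonded carbon and a methyl group on the other. The right side has one molecule, `CO[C:9]1=[C:2](C)[C@@:3]2(C)[CH:7]=[CH:5][C@@H:4]1C(=O)O2`. It contains a new six-membered all-carbon ring. In it, C3 and C4 are joined by three bridges: one through C2 and C9, one through C7 and C5, and one through the ring oxygen and the carbonyl carbon. At the reacting atoms, C3 carries the methyl group and the ring oxygen, C4 carries one hydrogen and the carbonyl carbon, C9 carries the methoxy group, and C2 carries the other methyl group. C9-C2, a triple bond in the alkyne, is a double bond in the product. In the pyrone ring, C4-C5 drops to a single bond, C7-C3 drops to a single bond, and C5-C7 rises to a double bond. Electronic energies in the gas phase are used throughout; the geometries come from B3LYP-D3(BJ)/def2-SVP and stay the same at both levels; reaction energies are differences between the separate, relaxed molecules of the two sides. This step's reaction energy reads -39.7 kcal/mol at B3LYP-D3(BJ)/def2-SVP and -33.1 kcal/mol at B3LYP-D3(BJ)/def2-TZVP, a shift of +6.6 kcal/mol. Over 389 counted steps of this class, the shift has a median of +7.0 kcal/mol, eight of ten from +6.3 kcal/mol to +8.0 kcal/mol; among those counted, this step lies inside that span. As to a further step of the class, the class's rule gives that step's reaction energy at B3LYP-D3(BJ)/def2-TZVP as the one at B3LYP-D3(BJ)/def2-SVP plus 7.0 kcal/mol; 1.0 kcal/mol is the margin (how far that span reaches from its median); what the margin covers is the shift's spread among the counted steps, not the error of either level. Worked on this step, -39.7 kcal/mol plus 7.0 kcal/mol makes -32.7 kcal/mol; the calculation at B3LYP-D3(BJ)/def2-TZVP has -33.1 kcal/mol, 0.4 kcal/mol away, inside the margin. On the same geometries the more reliable ωB97M-V/def2-TZVP gives this step a reaction energy of -43.3 kcal/mol.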